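The question is what number stands for the barrier of this step, given that one saddle point can be quoted in several ways. In `C([C@H]1CC[N:8]([C@H](C1)C(O)=O)C)c1nn[nH]n1.[Br:4][CH2:2]C=C>>C=C[CH2:2][N@@+:8]1(C)CC[C@H](Cc2nn[nH]n2)C[C@@H]1C(=O)O.[Br-:4]`, N8 bears a methyl group and sits next to the ring carbon that carries the carboxylic acid group, while C2 bears Br4 and sits next to a carbon-carbon double bond. The substrate holds a six-membered ring and, on a methylene link, a tetrazole ring. Between the two sides N8-C2 forms and C2-Br4 breaks. In the product N8 carries a positive formal charge and Br4 stands as bromide. What happens here is a halide displacement at carbon by a tertiary amine.

How high does the barrier lie, in which kind of energy is it given, and from which minimum is it counted? For what follows, barriers start from the isolated molecules, as gas-phase electronic energy, where nothing else is named. Behind both geometries and energies stands OrbMol v2, a neural network potential. The step has a 22.4 kcal/mol barrier in electronic energy above the separated molecules. One initial conformer stands behind the barrier.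

Which kind of energy comes next to the bare electronic energy? The treatment of low modes after Grimme gives each vibration an entropy between that of a harmonic oscillator and that of a free rotor, closer to the rotor the softer the vibration, while zero-point energy and enthalpy stay harmonic. In free energy (1 atm, 298 K, low modes after Grimme), the barrier from the isolated molecules is 15.2 kcal/mol above its value in electronic energy. The step then carries a 37.6 kcal/mol barrier in free energy above the isolated molecules.

What happens when the two partners are taken as the pair they form, and the count begins there? The electronic barrier is 5.6 kcal/mol higher from the complex of both partners than from the separated molecules. The saddle point then stands at a 28.0 kcal/mol barrier in electronic energy above the complex of the two partners. The same saddle point also carries a 30.5 kcal/mol barrier in free energy above the two partners' complex. The potential aims to copy ωB97M-V with def2-TZVPD.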